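"When this nitrone meets this terminal alkyne, which alkyne carbon ends up bonded to oxygen, and how high is the barrier on each path?" That is a good question, and we can go through it step by step.

Let us begin with the drawings and read them slowly. The nitrone is `CC[N+:5](=[CH2:1])[O-:9]`. C1 is a plain methylene end, doubly bonded to N5; N5 carries the ethyl group and O9, and the drawing puts a positive formal charge on N5 and a negative one on O9. The alkyne is `c1ccc(C[C:6]#[CH:3])nc1`. C3 is the terminal carbon and holds only a hydrogen; C6 holds a methylene group, and that methylene links it to the pyridine ring at the carbon beside the ring nitrogen.

So the two reacting ends of the nitrone, C1 and O9, must find their partners among C3 and C6, and there are two ways to pair them. On the path named substituted carbon at carbon, C1-C6 and O9-C3 form: `CC[N+:5](=[CH2:1])[O-:9].c1ccc(C[C:6]#[CH:3])nc1>>CC[N:5]1[CH2:1][C:6](Cc2ccccn2)=[CH:3][O:9]1`. On the path named substituted carbon at oxygen, C1-C3 and O9-C6 form: `CC[N+:5](=[CH2:1])[O-:9].c1ccc(C[C:6]#[CH:3])nc1>>CC[N:5]1[CH2:1][CH:3]=[C:6](Cc2ccccn2)[O:9]1`. Compare the two schemes label by label. In one product the pyridylmethyl group stands on the ring carbon bonded to C1; in the other it stands on the ring carbon bonded to O9. Each product holds a five-membered ring with nitrogen and oxygen side by side. In each, C1-N5 drops to a single bond, and C3-C6 drops from a triple to a double bond.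

What should one expect from the drawings alone? The forecaster mistook C1 for the more nucleophilic end, which in a nitrone is the oxygen, and reasoned that C3 would be the more electrophilic end of the alkyne. It argued that the pyridylmethyl group on C6 would get in the way if C1 came toward C6. Both lines of thought would pair C1 with C3 and O9 with C6. The forecaster expected that the substituted carbon at oxygen path would have the lower barrier.

Unless something else is named, barriers are counted from the separated molecules and given in electronic energy, in the gas phase, at ωB97M-V/def2-TZVP//B3LYP-D3(BJ)/def2-SVP. As for the two barriers, the blind forecast that the substituted carbon at oxygen path would have the lower barrier does not hold: the barrier in electronic energy above the separated molecules at ωB97M-V/def2-TZVP//B3LYP-D3(BJ)/def2-SVP in the gas phase on the substituted carbon at oxygen path, 13.2 kcal/mol, and that on the substituted carbon at carbon path, 13.4 kcal/mol, are about the same. Put as a single gap, the barrier in electronic energy above the separated molecules at ωB97M-V/def2-TZVP//B3LYP-D3(BJ)/def2-SVP in the gas phase of the substituted carbon at carbon path and that of the substituted carbon at oxygen path lie 0.2 kcal/mol apart, which counts as about the same. The substituted carbon at oxygen path and the substituted carbon at carbon path lie too close to name a winner.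

Now go to the saddle points themselves. At the transition state of either path the reacting atoms form a ring of five atoms. To follow the new bonds we need a measure: bond orders are Wiberg bond orders in the IAO basis, at B3LYP-D3(BJ)/def2-SVP. Take the path with C6 on oxygen: C1-C3 stands at 37% of its change in bond order at the transition state of the substituted carbon at oxygen path, and O9-C6 stands at 26% of its change in bond order. Now the path with C6 on the methylene carbon C1: C1-C6 stands at 36% of its change in bond order at the transition state of the substituted carbon at carbon path, and O9-C3 stands at 30% of its change in bond order.

What do the two saddle points look like side by side? The mean share of their change in bond order that the two forming bonds have made at the transition state of the substituted carbon at oxygen path, 32%, and that at the transition state of the substituted carbon at carbon path, 33%, are about the same. How evenly do the two new bonds grow on each path? The synchronicity at the transition state of the substituted carbon at carbon path, 0.92, is larger than that at the transition state of the substituted carbon at oxygen path, 0.83. And where do the saddle points stand along the whole path? The transition state is early in both paths.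

Beyond the saddle points each path runs on to its own product, and the two products are isomers. Their reaction energies can now be set side by side: the reaction energy in electronic energy between the separate, relaxed molecules of the two sides at ωB97M-V/def2-TZVP//B3LYP-D3(BJ)/def2-SVP in the gas phase on the substituted carbon at carbon path, -49.7 kcal/mol, is higher than that on the substituted carbon at oxygen path, -51.6 kcal/mol. A final look goes back to the barriers: the barrier in electronic energy above the separated molecules at B3LYP-D3(BJ)/def2-SVP in the gas phase on the substituted carbon at oxygen path, 7.0 kcal/mol, and that on the substituted carbon at carbon path, 7.5 kcal/mol, are about the same.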